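`CC(=O)N(C)[C:4]1=[C:6](C(F)(F)F)[N:3](C)[C:7](=[O:9])[C:2]1=O`

Let us start with what is on the board. The reactant has a five-membered ring with two adjacent carbonyl groups. C7 carries O9 and stands between N3 and C2, and C2 carries its own carbonyl oxygen. N3 bears a methyl group, and its other ring neighbour, C6, bears the trifluoromethyl group. C4, the double-bond partner of C6, bears a nitrogen with a methyl and an acetyl group. We write out the whole step: `CC(=O)N(C)[C:4]1=[C:6](C(F)(F)F)[N:3](C)[C:7](=[O:9])[C:2]1=O>>CC(=O)N(C)[C:4](/[C:6](C(F)(F)F)=[N:3]/C)=[C:2]=O.[C-:7]#[O+:9]`.

As drawn, from left to right, this step is a loss of carbon monoxide from a pyrrole-2,3-dione to an imidoylketene.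

We can read the bookkeeping off the drawing. N3-C7 and C7-C2 break, and C7 leaves with O9 as carbon monoxide. N3-C6 rises to a double bond, C2-C4 rises to a double bond, and C4-C6 drops to a single bond. C2 becomes the central carbon of the ketene.

From the structures alone, one would expect both ring bonds to break in one transition state. The forecaster reasoned that the leaving carbon monoxide would gain the final part of its triple bond late on the path, and that this would hold the barrier up. The forecaster thought that the groups on N3, C6 and C4 would each ease the opening. For the overall balance, the forecaster argued that two strong ring bonds would be traded for a new pi bond in the imine, another in the ketene and a stronger carbon-oxygen bond in carbon monoxide, a tally that mistakenly leaves out the loss of the C4-C6 pi bond. The forecaster concluded that the balance should lie uphill in electronic energy.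

So how high is the climb? Barriers are counted from the reactant at its lowest located minimum; unless something else is named they are given in electronic energy, in the gas phase, at ωB97M-V/def2-TZVP//B3LYP-D3(BJ)/def2-SVP. Starting from the bare electronic energy, the calculation arrives at a 47.1 kcal/mol barrier in electronic energy above the reactant at its lowest located minimum at ωB97M-V/def2-TZVP//B3LYP-D3(BJ)/def2-SVP in the gas phase. The blind forecast of 33.0 kcal/mol for the barrier in electronic energy above the reactant at its lowest located minimum at ωB97M-V/def2-TZVP//B3LYP-D3(BJ)/def2-SVP in the gas phase lies 14.1 kcal/mol under the calculated value.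

Now we go through the other kinds of energy. With zero-point energy included, we have a 43.5 kcal/mol barrier in electronic energy with zero-point energy above the reactant at its lowest located minimum at ωB97M-V/def2-TZVP//B3LYP-D3(BJ)/def2-SVP in the gas phase. Enthalpy comes next, with a 44.3 kcal/mol barrier in enthalpy above the reactant at its lowest located minimum at ωB97M-V/def2-TZVP//B3LYP-D3(BJ)/def2-SVP in the gas phase. The harmonic free energy gives a 41.8 kcal/mol barrier in free energy (harmonic, 1 atm) above the reactant at its lowest located minimum at ωB97M-V/def2-TZVP//B3LYP-D3(BJ)/def2-SVP in the gas phase. On the molar standard state, we write a 41.8 kcal/mol barrier in free energy (harmonic, 1 M) above the reactant at its lowest located minimum at ωB97M-V/def2-TZVP//B3LYP-D3(BJ)/def2-SVP in the gas phase.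

The treatment of low modes after Grimme places each vibration's entropy between that of a harmonic oscillator and that of a free rotor, the softer vibrations closer to the rotor, while zero-point energy and enthalpy stay harmonic. With that treatment, we reach a 42.5 kcal/mol barrier in free energy (low modes after Grimme, 1 atm) above the reactant at its lowest located minimum at ωB97M-V/def2-TZVP//B3LYP-D3(BJ)/def2-SVP in the gas phase. The molar version of it stands at a 42.5 kcal/mol barrier in free energy (low modes after Grimme, 1 M) above the reactant at its lowest located minimum at ωB97M-V/def2-TZVP//B3LYP-D3(BJ)/def2-SVP in the gas phase.

That leaves the question of where the step leads. The calculation finds a 41.1 kcal/mol reaction energy in electronic energy between the minima at the two ends of the path at B3LYP-D3(BJ)/def2-SVP in the gas phase. We also have a 32.4 kcal/mol reaction energy in electronic energy between the minima at the two ends of the path at ωB97M-V/def2-TZVP//B3LYP-D3(BJ)/def2-SVP in the gas phase. And we note a 30.1 kcal/mol reaction energy in electronic energy between the separate, relaxed molecules of the two sides at ωB97M-V/def2-TZVP//B3LYP-D3(BJ)/def2-SVP in the gas phase. The blind forecast of 8.0 kcal/mol for the reaction energy in electronic energy between the separate, relaxed molecules of the two sides at ωB97M-V/def2-TZVP//B3LYP-D3(BJ)/def2-SVP in the gas phase lies 22.1 kcal/mol under the calculated value.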